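`c1ccc([C:8]2=[C:3](c3ncco3)[CH2:1][C:5](=[O:4])[CH2:9]2)cc1>>[O+:4]#[C-:5].c1ccc([C:8](=[CH2:9])[C:3](c2ncco2)=[CH2:1])cc1`

`CCC(=O)[C:3]1=[C:8](c2ccccc2)[CH2:9][C:5](=[O:4])[CH2:1]1>>CCC(=O)[C:3]([C:8](c1ccccc1)=[CH2:9])=[CH2:1].[C-:5]#[O+:4]`

The two reactions drawn here belong to one class: read from left to right, each is a cheletropic loss of carbon monoxide from a cyclic ketone to a diene.

The oxazol-2-yl member and the propanoyl member differ in one group, the substituent on C3: an oxazol-2-yl ring in the one, a propanoyl group in the other. Each reactant is a five-membered cyclic ketone whose ring runs through C5, C1, C3, C8 and C9 and closes back on C5. C5 is the carbonyl carbon, double-bonded to O4, and the methylene carbons C1 and C9 flank it. C8 and C3 are joined by the ring's carbon-carbon double bond, and C8 carries a phenyl group. The oxazol-2-yl ring is a five-membered ring with one oxygen and one nitrogen, attached to C3 through the carbon between them. The propanoyl group is attached to C3 through its carbonyl carbon, which also bears an ethyl chain. In both reactions two bonds break, C9-C5 and C1-C5, and no bond forms between atoms that were unbonded. C5 and O4 leave as carbon monoxide. C9-C8 rises to a double bond, C3-C1 rises to a double bond, C5-O4 rises to a triple bond, and C8-C3 drops to a single bond. The varied group therefore sits on an atom that keeps its three neighbours and changes its double-bond partner, directly next to C1, one of the atoms that loses a bond to C5. The other product is an open-chain diene with methylene ends at C9 and C1, the phenyl group on C8 and the varied group on C3.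

The numbers compared are electronic energies in the gas phase; which barrier is the lower is said only for gaps over 1.0 kcal/mol; either member's barrier starts from the reactant at its lowest located minimum; each structure is the one optimised at B3LYP-D3(BJ)/def2-SVP, whatever the level of its energy.

For the oxazol-2-yl member the barrier at M06-2X/def2-TZVP is 55.7 kcal/mol, for the propanoyl member it is 53.0 kcal/mol; the gap is 2.7 kcal/mol, and the lower barrier is the propanoyl member's.

At ωB97M-V/def2-TZVP the calculation gives 57.4 kcal/mol for the oxazol-2-yl member and 55.1 kcal/mol for the propanoyl member; between the two lies a gap of 2.3 kcal/mol, the propanoyl member being the lower.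

From M06-2X/def2-TZVP to ωB97M-V/def2-TZVP the oxazol-2-yl member's barrier moves by +1.7 kcal/mol and the propanoyl member's by +2.1 kcal/mol; taken as the propanoyl member's barrier less the oxazol-2-yl member's, the gap is -2.7 kcal/mol at M06-2X/def2-TZVP and -2.3 kcal/mol at ωB97M-V/def2-TZVP, a move of 0.4 kcal/mol.

Across 320 counted pairs of 264 reactions in this class, the median size of a barrier's move is 2.4 kcal/mol, that of a gap's move 0.2 kcal/mol; 0.4 kcal/mol or less holds for eight of ten gaps; of the 144 pairs whose gap is called at M06-2X/def2-TZVP, the order is kept at ωB97M-V/def2-TZVP by 123, turned round by none and too close to call for 21; this pair is one of those counted.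

For a further pair of this class, the gap at M06-2X/def2-TZVP stands for the gap at ωB97M-V/def2-TZVP, give or take 0.4 kcal/mol in eight cases of ten; a barrier by itself moves by 2.4 kcal/mol in the median, at least twice as far as a gap (0.2 kcal/mol); how true either level is lies outside these numbers.

The gap of this pair moves by 0.4 kcal/mol, which lies within the 0.4 kcal/mol of eight in ten; and the order stands: the lower barrier is the propanoyl member's at M06-2X/def2-TZVP and at ωB97M-V/def2-TZVP.

How often such an estimate holds was counted on some computed cases of the class; for further cases it may hold less often.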